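When the alkyne adds across this ring, which of the two new carbon-carbon bonds gets going ahead of the other?

The step as drawn is `C[c:9]1nc[cH:3][n:5][n:2]1.COc1cccc([C:4]#[CH:6])c1>>COc1cccc(-[c:4]2[c:9](C)nc[cH:3][cH:6]2)c1.[N:5]#[N:2]`. The step drawn here, read from left to right, is a Diels-Alder reaction of a triazine or pyridazine with an alkyne in which dinitrogen leaves in the same kinetic step. From the saddle point the path followed at this level leads down to the aromatic ring and dinitrogen and passes the bicyclic adduct's geometry without stopping at a minimum. Partner A is `C[c:9]1nc[cH:3][n:5][n:2]1`, which bears N2, C3, N5 and C9, and partner B is `[CH:6]#[C:4]c1cccc(OC)c1`, which bears C4 and C6.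

Look at the ring of partner A: six atoms, three of them nitrogen. C9 carries the methyl group and C3 a hydrogen, and the two are joined on one side through N2 and N5. On partner B, the triple bond runs between C4, which carries the methoxyphenyl ring, and C6, which carries a hydrogen. Two bonds have to form, C9-C4 and C3-C6. Two have to break, C9-N2 and N5-C3, and that lets N2 and N5 leave as dinitrogen. So the carbon with the methyl group has to bond to the carbon with the aryl ring, and the two carbons with hydrogen have to bond to each other.

That leaves several things open. Do the two new bonds grow at the same pace? Do the two bonds that break start to give way while the new ones are still forming, and do they go at the same moment? Which partner gives electrons to the other? How high is the climb, and where does the step end?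

The bond orders are of Wiberg's kind, in the IAO basis and the charges are IAO charges, at B3LYP-D3(BJ)/def2-SVP. The saddle point has 2.49 Å for C9-C4 and 1.95 Å for C3-C6 and 1.38 Å for C9-N2 and 1.39 Å for N5-C3 at the transition state, with a single imaginary frequency of 498i cm-1. The ring of partner A starts out with C9-N2 at 1.34 Å at the reactant end of the path and N5-C3 at 1.33 Å. Bond by bond, C3-C6 has made 33% of its change in bond order at the transition state, while C9-C4 has made 16% of its change in bond order. For the two bonds that break, C9-N2 has made 12% of its change in bond order, and N5-C3 has made 20% of its change in bond order. The four forming and breaking bonds have made 20% of their change in bond order on average. The transition state is early.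

Back to the pair of new bonds: along the path C3-C6 changes before C9-C4. Along the path N5-C3 and C9-N2 change together. Along the path C9-N2 lags behind C9-C4. The path runs in two stages through a single transition state, with no minimum between them.

As for who gives electrons, partner B has given up 0.06 e of charge at the transition state, and partner A has taken up 0.06 e of charge at the transition state. On the orbital side, the gap from the HOMO of partner A to the LUMO of partner B at B3LYP-D3(BJ)/def2-SVP, 5.4 eV, is larger than the gap from the HOMO of partner B to the LUMO of partner A at B3LYP-D3(BJ)/def2-SVP, 4.1 eV.

What does all this cost? The level is ωB97M-V/def2-TZVP//B3LYP-D3(BJ)/def2-SVP in the gas phase, the energies are given in electronic energy and a barrier is counted from the separated molecules, unless something else is named. The calculation gives a 23.8 kcal/mol barrier at ωB97M-V/def2-TZVP//B3LYP-D3(BJ)/def2-SVP in the gas phase, in electronic energy, above the separated molecules. The step closes with a -97.9 kcal/mol reaction energy at ωB97M-V/def2-TZVP//B3LYP-D3(BJ)/def2-SVP in the gas phase, in electronic energy, between the separate, relaxed molecules of the two sides.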